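`Brc1ccc([C:1](c2ccc(Br)cc2)=[O+:6][O-:7])cc1.[OH2:9]>>Brc1ccc([C:1](c2ccc(Br)cc2)([O:6][OH:7])[OH:9])cc1`

`N#Cc1ccc([C:1](c2ccc(C#N)cc2)=[O+:6][O-:7])cc1.[OH2:9]>>N#Cc1ccc([C:1](c2ccc(C#N)cc2)([O:6][OH:7])[OH:9])cc1`

The two reactions shown share their class: either one, taken from left to right as drawn, is an addition of the O-H bond of a single water or alcohol molecule across a carbonyl oxide, computed in the gas phase.

One group separates the two reactions: the aryl group on C1, which is 4-bromophenyl in the 4-bromophenyl member and 4-cyanophenyl in the 4-cyanophenyl member. C1 bears two such groups, identical within each member. On the left-hand side of each reaction stand two molecules. One is the carbonyl oxide, in which C1 is double-bonded to O6, O6 carries a formal positive charge, and O7, singly bonded to O6, carries a formal negative charge. The other is water, whose O9 holds H9 and a second hydrogen. On the right-hand side stands one neutral molecule, in which C1 holds a hydroxyl group through O9 and a hydroperoxy group through the chain O6, O7, H9. The drawn changes are the same in both members. The C1-O9 bond forms, the O7-H9 bond forms, and the O9-H9 bond breaks. C1-O6 drops to a single bond, and both formal charges are gone. The changed group sits directly on C1 on each side, an atom whose bonds change. Within that group, the bromine atom of the 4-bromophenyl member and the cyano group of the 4-cyanophenyl member stand further off, on the ring carbon para to the one bonded to C1.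

Lower means further towards the negative; at 1.0 kcal/mol or less apart, two reaction energies are too close to call; the four numbers rest on the structures optimised in the gas phase; right-hand side less left-hand side, taken between the separate, relaxed molecules of the two sides: that is either member's reaction energy; only the medium changes; the reaction energies stay electronic and at B3LYP-D3(BJ)/def2-SVP.

The 4-bromophenyl member has a reaction energy of -40.5 kcal/mol in the gas phase, the 4-cyanophenyl member one of -42.7 kcal/mol; the difference comes to 2.2 kcal/mol, and the lower value belongs to the 4-cyanophenyl member.

For the reaction energy in a conductor-like polarizable continuum model of acetonitrile the calculation returns -35.2 kcal/mol for the 4-bromophenyl member and -38.0 kcal/mol for the 4-cyanophenyl member; the 4-cyanophenyl member's reaction energy is the lower of the two, by 2.8 kcal/mol.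

The 4-cyanophenyl member's reaction energy less the 4-bromophenyl member's equals the energy of an exchange on paper, in which the 4-cyanophenyl member's reaction runs forwards and the 4-bromophenyl member's backwards.

Putting the conductor-like model of acetonitrile in place of the gas phase shifts the 4-bromophenyl member's reaction energy by +5.3 kcal/mol and the 4-cyanophenyl member's by +4.7 kcal/mol; that takes the difference from -2.2 kcal/mol to -2.8 kcal/mol: a change of 0.6 kcal/mol.

From 95 reactions of this class 132 pairs were formed and counted: the median sizes are 6.8 kcal/mol for the shift of a reaction energy and 0.6 kcal/mol for the change of a difference; in eight pairs out of ten the change stays at 1.6 kcal/mol or less; ranking is possible in the gas phase for 87 pairs: in the conductor-like model of acetonitrile the ranking comes out the same in 79, opposite in none, too close to call in 8; this pair is part of that count.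

If a further pair from the class is to be judged, the difference in the gas phase serves as the estimate in the conductor-like model of acetonitrile, to within 1.6 kcal/mol eight times out of ten; in 79 of the 87 ranked pairs the lower member stays the same; single reaction energies are shifted at least twice as much, 6.8 kcal/mol against 0.6 kcal/mol in the median; the counts compare one setting with the other and give no verdict on the continuum model.

For this pair the rule is off by 0.6 kcal/mol, a miss within the 1.6 kcal/mol that covers eight pairs in ten; and the 4-cyanophenyl member keeps the lower reaction energy from the gas phase to the conductor-like model of acetonitrile.

How often such an estimate holds was counted on some computed cases of the class; for further cases it may hold less often.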